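The bonds to make and break in `[H]/[N:8]=[CH:5]/[CH:2]=[CH:1]/N.C[CH3:6]>>C[CH2:6][CH:1](N)/[CH:2]=[CH:5]\[NH2:8]` are these: C1-C6 and N8-H6 are made, C6-H6 is broken. In this step a carbon-carbon bond forms, a hydrogen-nitrogen bond forms, a carbon-hydrogen bond breaks, a carbon-carbon single bond becomes a double bond, a carbon-carbon double bond becomes a single bond and a carbon-nitrogen double bond becomes a single bond; the steps of its class, steps that start from two molecules, taken from a public data set and computed anew, all share this pattern of bonds between the same elements. The class takes in which changing bonds share an atom and leaves out all else in a structure; in size the members go up to 9 non-hydrogen atoms. One molecule is an open chain of five non-hydrogen atoms. At one end stands N8, which carries one hydrogen and a double bond to C5. C5 bears one hydrogen and is singly bonded to C2, C2 bears one hydrogen and is doubly bonded to C1, and C1 bears one hydrogen and the amino group that ends the chain. The other molecule is ethane, in which C6 is one of the two methyl carbons and H6 one of the three hydrogens on it. Along the chain, N8-C5 drops to a single bond, C2-C5 rises to a double bond and C1-C2 drops to a single bond. At the saddle point the reacting atoms form a ring of six atoms: C1, C2, C5, N8, H6 and C6. In the product C1 is a saturated carbon bearing an ethyl group, the amino group, one hydrogen and C2. N8 is now an amino nitrogen on C5, with the former H6 as its second hydrogen. On geometries from B3LYP-D3(BJ)/def2-SVP throughout: electronic energies in the gas phase, with barriers from the separated molecules. This step's barrier is 44.5 kcal/mol at M06-2X/def2-TZVP and 45.5 kcal/mol at ωB97M-V/def2-TZVP: it moves by +1.0 kcal/mol. That move has a median of +0.7 kcal/mol in its class (51 steps computed alike) and runs from -0.1 kcal/mol to +1.1 kcal/mol in eight of ten: this step lies inside that span. Here the allowance outweighs the class's median move, +0.7 kcal/mol; the barrier at ωB97M-V/def2-TZVP of a next step computed alike is estimated by its barrier at M06-2X/def2-TZVP with the class's median added, give or take 0.8 kcal/mol: it held in eight of ten or more of these steps. Taken as it is, this step's barrier at M06-2X/def2-TZVP misses the one at ωB97M-V/def2-TZVP by 1.0 kcal/mol; with the median added it reads 45.2 kcal/mol and misses by 0.3 kcal/mol: within the allowance. This step is one of the 51 steps counted.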